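`C/[C:9]([CH3:10])=[C:2](\C)[CH-:5][N+:4]#[C:8]c1cccc(F)c1`

A: H10-C10 has to break and H10-C8 has to form. H10 leaves C10, a methyl carbon on C9, and ends on C8, the nitrile carbon that carries the fluorophenyl ring. The reaction as drawn: `C/[C:9]([CH3:10])=[C:2](\C)[CH-:5][N+:4]#[C:8]c1cccc(F)c1>>C[C:9](=[CH2:10])/[C:2](C)=[CH:5]\[N:4]=[CH:8]\c1cccc(F)c1`.

B: Walk me along the chain between those two carbons.

A: From C10 it runs through C9, C2, C5 and N4 to C8, six atoms counted with both ends. C9 and C2 each carry one further methyl group, and the fluorine stands meta on the ring. On the left, C5 bears a formal negative charge and N4 a formal positive one. On the right both charges are gone.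

B: What becomes of the two carbons at the ends of the chain?

A: C10 goes from a methyl group to a methylene end. C8 has no hydrogen on the left and holds the former H10 on the right. C5 keeps its one hydrogen throughout.

B: Which other bonds differ between the two drawings?

A: C10-C9 rises to a double bond, C2-C5 rises to a double bond, C9-C2 drops to a single bond, and N4-C8 drops from a triple to a double bond.

B: And the name of the step?

A: The step drawn here, read from left to right, is a [1,6] shift of hydrogen from a methyl group, cis to the dipole on the far carbon of the vinyl group, to the nitrile carbon of a C-vinyl nitrile ylide, giving a 2-azatriene.

B: Fix the terms for me, then.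

A: For the numbers to come, unless the sentence names something else, read every energy as electronic energy at B3LYP-D3(BJ)/def2-SVP in the gas phase and every barrier as measured from the minimum at the reactant end of the path. Alongside them, the charges are IAO charges and the bond orders are of Wiberg's kind, in the IAO basis.

B: Where do H10-C8 and H10-C10 stand close to the reactant end of the path?

A: At 1% of the stretch of the path in which the bonds change, the electronic energy at B3LYP-D3(BJ)/def2-SVP in the gas phase is 4.1 kcal/mol above the minimum at the reactant end of the path, with H10-C8 at 2.09 Å (bond order 0.05), H10-C10 at 1.12 Å (0.89).

B: Where does the transition state lie?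

A: The transition state lies at 57% of the stretch of the path in which the bonds change.

B: How high does it stand?

A: The calculation finds an 8.8 kcal/mol barrier above the minimum at the reactant end of the path, in electronic energy at B3LYP-D3(BJ)/def2-SVP in the gas phase. Beside it stands a 13.1 kcal/mol barrier above the minimum at the reactant end of the path, in electronic energy at ωB97M-V/def2-TZVP//B3LYP-D3(BJ)/def2-SVP in the gas phase.

B: Is that transition state early or late?

A: Early or late is judged here by the bond orders: on average the two forming and breaking bonds have come 39% of their way at the transition state (early under 40%, late over 60%), which makes it early; the place on the way, in per cent of the stretch, is a second measure. The path has a single stage.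

B: Where do H10-C8 and H10-C10 stand beyond the transition state?

A: At 97% of the stretch of the path in which the bonds change, the electronic energy at B3LYP-D3(BJ)/def2-SVP in the gas phase is 8.1 kcal/mol below the minimum at the reactant end of the path, with H10-C8 at 1.10 Å (bond order 0.87), H10-C10 at 1.98 Å (0.05). The point at 97% of that stretch is not the path's end: its energy stands 14.1 kcal/mol above the minimum at the product end of the path. The step closes with a reaction energy that comes to -22.2 kcal/mol between the minima at the two ends of the path, in electronic energy at B3LYP-D3(BJ)/def2-SVP in the gas phase.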